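The forecaster could see the structures, the bonds that change, the level and the medium; it could see no number from the calculation. The step as drawn: `CO[B:7](OC)[CH2:6][C:9]#[C:5]c1ccccn1.[CH2:8]=[O:1]>>CO[B:7](OC)[O:1][CH2:8][C:5](c1ccccn1)=[C:9]=[CH2:6]`. The step drawn here, read from left to right, is a propargylboration of an aldehyde, in which the far end of the triple bond takes the carbonyl carbon over a ring of six. Partner A is `CO[B:7]([CH2:6][C:9]#[C:5]c1ccccn1)OC`, which bears C5, C6, B7 and C9, and partner B is `[CH2:8]=[O:1]`, which bears O1 and C8.

Reading the drawing: B7 carries two methoxy groups and C6. C6 is bonded to C9, C9 is triple-bonded to C5, and C5 carries the pyridyl ring. On the other side stands formaldehyde, with C8 double-bonded to O1. In the product, C5-C8 forms and B7-O1 forms, while C6-B7 breaks. That makes two bonds that form and one that breaks. O1-C8 drops to a single bond, and C9-C6 rises to a double bond. C5, C9 and C6 end up as an allene with the pyridyl ring on C5, and boron ends up with three oxygens around it.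

The forecaster reasoned that a carbon-carbon bond and a strong boron-oxygen bond would replace a weaker carbon-boron bond and the carbonyl pi bond. It concluded that the step should be strongly exergonic and that the transition state should come early. It expected C5-C8 to be still long at that point and C6-B7 to be stretched only a little beyond its normal length. The forecaster argued that the two methoxy groups would temper the acidity of boron and raise the barrier somewhat. It also thought that formaldehyde would be a very electrophilic partner and would form the carbon-carbon bond readily. The forecaster reasoned that combining two molecules would add an entropic cost to the free energy. It guessed one value for the barrier and one for each of the two carbon lengths, and it called the transition state early.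

Now the calculation, beginning at the saddle point. The optimised structure carries a single imaginary frequency of 215i cm-1.

Start with the carbon-carbon contact. The saddle point has C5-C8 measuring 2.25 Å at the transition state; the forecast of 2.25 Å for C5-C8 is exactly the calculated value and counts as a hit. Then comes C5-C8 measuring 1.52 Å at the product end of the path.

Next, the bond that goes. Here the path opens with C6-B7 measuring 1.60 Å at the reactant end of the path. The stretched bond comes to C6-B7 measuring 1.74 Å at the transition state. The forecast of 1.72 Å for C6-B7 is 0.02 Å shorter than the calculated value and counts as a hit.

The boron-oxygen contact still needs its numbers. The structure has B7-O1 measuring 1.58 Å, and then comes B7-O1 measuring 1.37 Å at the product end of the path.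

Lengths alone leave open how far each bond has travelled. The charges are IAO charges and the bond orders are of Wiberg's kind, in the IAO basis, at B3LYP-D3(BJ)/def2-SVP. The three bonds carry a C5-C8 bond order of 0.26 at the transition state, a B7-O1 bond order of 0.66 and a C6-B7 bond order of 0.68. C5-C8 stands at 26% of its change in bond order; B7-O1 stands at 58% of its change in bond order; C6-B7 stands at 26% of its change in bond order. On average the three forming and breaking bonds stand at 36% of their change in bond order, and the blind forecast that the transition state would be early holds: the transition state is early.

Then the sequence along the path. The path has a single stage. Here along the path B7-O1 changes before C5-C8, and along the path B7-O1 changes before C6-B7. Also, along the path C5-C8 and C6-B7 change together.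

What about the motion across the saddle point? C5-C8 makes up 78% of the stretching of the three forming and breaking bonds in the imaginary mode; B7-O1 makes up 12% of the stretching of the three forming and breaking bonds in the imaginary mode; C6-B7 makes up 10% of the stretching of the three forming and breaking bonds in the imaginary mode.

A quick look at the carbonyl pair. The path opens with O1 with a charge of -0.37 e at the reactant end of the path and reaches O1 with a charge of -0.31 e at the transition state. For the carbon, the path opens with C8 with a charge of 0.16 e at the reactant end of the path and reaches C8 with a charge of 0.11 e at the transition state.

Then the frontier orbitals. The pair to compare is the HOMO of partner A at -6.3 eV at B3LYP-D3(BJ)/def2-SVP and the LUMO of partner B at -1.3 eV at B3LYP-D3(BJ)/def2-SVP. The gap from the HOMO of partner A to the LUMO of partner B at B3LYP-D3(BJ)/def2-SVP, 5.0 eV, is smaller than the gap from the HOMO of partner B to the LUMO of partner A at B3LYP-D3(BJ)/def2-SVP, 6.4 eV.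

Energies come in from here. Energies are given in free energy (low modes after Grimme, 1 M) at PBE0-D3(BJ)/def2-SVP//B3LYP-D3(BJ)/def2-SVP in the gas phase, unless something else is named, and a barrier is counted from the separated molecules. What does it cost to bring the partners into shape? The electronic distortion energy of partner A at B3LYP-D3(BJ)/def2-SVP in the gas phase, 38.2 kcal/mol, is larger than that of partner B, 6.0 kcal/mol. Next comes an electronic interaction energy of -46.3 kcal/mol between the two distorted partners at the transition state at B3LYP-D3(BJ)/def2-SVP in the gas phase.

For the whole step, the calculation lands on a reaction energy in free energy (low modes after Grimme, 1 M) between the separate, relaxed molecules of the two sides at PBE0-D3(BJ)/def2-SVP//B3LYP-D3(BJ)/def2-SVP in the gas phase that comes to -42.3 kcal/mol.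

Last, the height of the climb. The calculation gives a 7.7 kcal/mol barrier in free energy (low modes after Grimme, 1 M) above the separated molecules at PBE0-D3(BJ)/def2-SVP//B3LYP-D3(BJ)/def2-SVP in the gas phase. The blind forecast of 18.0 kcal/mol for the barrier in free energy (low modes after Grimme, 1 M) above the separated molecules at PBE0-D3(BJ)/def2-SVP//B3LYP-D3(BJ)/def2-SVP in the gas phase lies 10.3 kcal/mol over the calculated value. For steps of this kind the more reliable ωB97M-V/def2-TZVP puts the barrier about 8 kcal/mol higher than PBE0-D3(BJ)/def2-SVP does.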